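Let us begin with what the forecaster could see. It had the structures, the bonds that change, the level and the medium, and the numbers of the calculation stayed hidden from it. On the board stands the step as drawn: `CC[CH2:6][S:5][S@:1](C(C)(C)C)=[O:8]>>CC[CH:6]=[S:5].CC(C)(C)[S:1][OH:8]`. As drawn, from left to right, this step is a syn elimination of a thiosulfinate over five centres, giving a thiocarbonyl compound and a sulfenic acid.

Let us read the drawing slowly. S1 carries the tert-butyl group and O8, S5 links S1 to C6, and C6 carries H6 and the ethyl group. H6-O8 forms; H6-C6 and S5-S1 break. C6-S5 rises to a double bond, and S1-O8 drops to a single bond. The reacting atoms form a ring of five atoms at the transition state.

Now the forecaster's reasoning, told short. The forecaster reasoned that O8 would reach back and pluck H6 from C6. It reasoned that sulfur-sulfur bonds would stretch at relatively small cost, and it expected O8 to be a competent internal base. The forecaster judged that the cyclic arrangement would be geometrically comfortable. It argued that the barrier should still feel the breaking of a carbon-hydrogen bond, and it thought that the reactive products would give little back. The forecaster concluded with one figure for the barrier. At the transition state it expected H6 roughly midway between C6 and O8. It guessed a length for H6-C6 and a length for S5-S1, with both bonds partly broken and the thiocarbonyl partly formed. The forecaster reasoned that this balance would make the transition state central.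

Now we open the calculation and take the bond on C6. The path opens with an H6-C6 distance of 1.10 Å at the reactant end of the path. The saddle point carries an H6-C6 distance of 1.40 Å at the transition state. The forecast of 1.35 Å for H6-C6 came out 0.05 Å too short, which counts as a hit.

Next comes the sulfur-sulfur link, which starts out with an S5-S1 distance of 2.24 Å at the reactant end of the path. At the saddle point we find an S5-S1 distance of 2.60 Å at the transition state. The forecast of 2.60 Å for S5-S1 came out exactly right, which counts as a hit.

And the new bond on oxygen? The optimised saddle point has an H6-O8 distance of 1.20 Å, and the path ends with an H6-O8 distance of 0.98 Å at the product end of the path.

How high is all this on the energy scale? What follows is electronic energy with zero-point energy at PBE0-D3(BJ)/def2-TZVP on geometries from B3LYP-D3(BJ)/def2-SVP in the gas phase, with each barrier counted from the reactant at its lowest located minimum, wherever nothing else is named. For the whole step the calculation has a 25.1 kcal/mol reaction energy in electronic energy with zero-point energy between the separate, relaxed molecules of the two sides at PBE0-D3(BJ)/def2-TZVP//B3LYP-D3(BJ)/def2-SVP in the gas phase. For the climb to the saddle point we write down a barrier that comes to 21.3 kcal/mol in electronic energy with zero-point energy above the reactant at its lowest located minimum at PBE0-D3(BJ)/def2-TZVP//B3LYP-D3(BJ)/def2-SVP in the gas phase. The blind forecast of 27.0 kcal/mol for the barrier in electronic energy with zero-point energy above the reactant at its lowest located minimum at PBE0-D3(BJ)/def2-TZVP//B3LYP-D3(BJ)/def2-SVP in the gas phase came out 5.7 kcal/mol too high.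

What are the electrons doing at the top of that climb? Bond orders are Wiberg bond orders in the IAO basis and charges are IAO charges, at B3LYP-D3(BJ)/def2-SVP. The two bonds to the moving hydrogen show a bond order of 0.41 for H6-C6 at the transition state and a bond order of 0.48 for H6-O8. The bond order of H6-C6 at the transition state, 0.41, and that of S5-S1, 0.41, are about the same. On the two bonds that stay in place we write a bond order of 1.38 for C6-S5 at the transition state and a bond order of 1.09 for S1-O8.

We can put the charges beside these. The oxygen goes from -0.80 e on O8 at the reactant end of the path to -0.64 e on O8 at the transition state. Its sulfur goes from 0.90 e on S1 at the reactant end of the path to 0.62 e on S1 at the transition state. The moving hydrogen goes from 0.15 e on H6 at the reactant end of the path to 0.24 e on H6 at the transition state.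

What shape has the path as a whole? The path runs in one stage. Along the path H6-C6 and H6-O8 change together, and H6-C6 and H6-O8 are about equally far along at the transition state.

How far has each bond come at the saddle point? H6-C6 stands at 58% of its change in bond order at the transition state, and H6-O8 stands at 56% of its change in bond order. S5-S1 stands at 50% of its change in bond order. On average the three forming and breaking bonds stand at 55% of their change in bond order. The blind forecast that the transition state would be central holds: the transition state is central.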